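`CO[C:8](C)=[C:2]=O.C[CH:5]=[O:1]>>CO[C@@:8]1(C)[C:2](=O)[O:1][C@@H:5]1C`

`CO[C:8](C)=[C:2]=O.FC(F)(F)[CH:5]=[O:1]>>CO[C@@:8]1(C)[C:2](=O)[O:1][C@@H:5]1C(F)(F)F`

Taken from left to right as drawn, the one reaction is a [2+2] cycloaddition of a ketene with a carbonyl compound to a beta-lactone and so is the other.

One thing changes between the two drawings: the group on C5, a methyl group in the methyl member and a trifluoromethyl group in the trifluoromethyl member. The left-hand side of each reaction holds two molecules. One is the same ketene in both members, with C8 doubly bonded to C2 and C2 doubly bonded to its terminal oxygen; C8 also carries a methoxy group and a methyl group of its own. The other is an aldehyde, with C5 doubly bonded to O1. The right-hand side holds one molecule, a lactone with a four-membered ring. Its ring atoms run C8, C2, O1, C5 and back to C8. Two bonds are new on the right-hand side, in both members: C8-C5 forms and C2-O1 forms. C8-C2 drops to a single bond, and C5-O1 drops to a single bond. Neither of those two pairs of atoms comes apart; both stay bonded in the ring. The varied group sits directly on C5 on both sides: on the carbonyl carbon of the aldehyde at the left, on a ring carbon at the right. That places it on an atom whose bonds change, the atom shared by C8-C5 and C5-O1.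

A difference of 1.0 kcal/mol or less is too close to call; above that, the lower reaction energy is the more negative or less positive one; structures are not part of the comparison: reactants and products are those of B3LYP-D3(BJ)/def2-SVP, and so are the harmonic frequencies; what is compared throughout is the reaction energy at B3LYP-D3(BJ)/def2-SVP in the gas phase; a reaction energy is, for both members, the difference between the separate, relaxed molecules of the two sides, left-hand side subtracted from right-hand side; in the free energies the temperature is 298.15 K and each molecule is an ideal gas at 1 atm; two molecules end as one in both reactions: translation and rotation are given up for vibration, a loss of entropy that the free energy counts and the electronic energy does not.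

The methyl member's reaction energy in electronic energy amounts to -41.8 kcal/mol, the trifluoromethyl member's to -48.2 kcal/mol, so that the trifluoromethyl member lies 6.4 kcal/mol lower.

In free energy the reaction energy of the methyl member is -23.1 kcal/mol and that of the trifluoromethyl member -29.2 kcal/mol; the difference comes to 6.1 kcal/mol, and the lower value belongs to the trifluoromethyl member.

Subtracting the methyl member's reaction energy from the trifluoromethyl member's gives the energy of a formal exchange: the trifluoromethyl member's reaction forwards, the methyl member's backwards.

The methyl member's reaction energy shifts by +18.7 kcal/mol between electronic energy and free energy; the trifluoromethyl member's shifts by +19.0 kcal/mol; that takes the difference from -6.4 kcal/mol to -6.1 kcal/mol: a change of 0.3 kcal/mol.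

The count for this class covers 461 pairs built from 357 reactions: one reaction energy shifts by 18.1 kcal/mol and a pair's difference by 0.3 kcal/mol (median sizes); in eight pairs out of ten the difference changes by 0.7 kcal/mol at most; of 393 pairs with a lower member in electronic energy, that member is still the lower in free energy in 378, the other one in none, and the call is too close in 15; this pair is part of that count.

For a pair of the class that was not counted, the difference in free energy can be put equal to the one in electronic energy, a rule that is off by 0.7 kcal/mol or less eight times out of ten; in 378 of the 393 ranked pairs the lower member stays the same; the 0.3 kcal/mol of a difference compares with 18.1 kcal/mol for a reaction energy on its own: at least double; agreement between the two settings is counted; the accuracy of the harmonic treatment is a separate matter.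

The rule, applied to this pair, misses by 0.3 kcal/mol, within the 0.7 kcal/mol allowed; in electronic energy as in free energy, the lower reaction energy belongs to the trifluoromethyl member.

How often such an estimate holds was counted on some computed cases of the class; for further cases it may hold less often.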